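I start with the drawing and nothing else: `CO[C:9](=[CH2:6])[CH2:4][O:7][C:5](C(F)(F)F)=[NH:2]>>CO[C:9]([CH2:6][NH:2][C:5](C(F)(F)F)=[O:7])=[CH2:4]`. I read the left side group by group. C9 carries a methoxy group. C9 also has a double bond to the methylene end C6 and a single bond to the methylene C4. C4 carries O7. O7 is joined to C5. C5 carries a trifluoromethyl group and has a double bond to N2, and N2 holds one hydrogen.

I see two chains of three atoms. One is C6, C9 and C4. The other is N2, C5 and O7. The methoxy group sits on the middle atom of the first chain, and the trifluoromethyl group sits on the middle atom of the second. N2 and C6 are the ends that must join. O7 and C4 are the ends that must part.

The step drawn here, read from left to right, is a [3,3]-sigmatropic rearrangement of an allylic imidate to an amide (the Overman type).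

Now I write down the bond changes from the two sides of the drawing. N2-C6 forms. O7-C4 breaks. C5-O7 rises to a double bond. C4-C9 rises to a double bond. N2-C5 drops to a single bond. C9-C6 drops to a single bond. The methoxy group stays on C9 and the trifluoromethyl group stays on C5. In the calculation the six atoms N2, C5, O7, C4, C9 and C6 form a ring at the transition state, and that ring is a chair. That settles the bookkeeping.

The forecaster reasoned from these structures alone. The forecaster reasoned that the trifluoromethyl group would make N2 less basic. It expected N2-C6 to be not especially advanced at the saddle. The forecaster pictured an electronegative oxygen leaving C4. It expected O7-C4 to stretch well beyond its reactant value while N2-C6 would still be long. The forecaster concluded that both changes should pass across a single saddle with no intermediate. The forecaster expected a strongly exothermic step. It reasoned that the saddle should then lie early on the path. The forecaster mistakenly expected the methoxy group on C9 to help carry the positive character building on C4: a group on the middle carbon of an allyl unit cannot share that charge by resonance. It reasoned that such help would lower the barrier somewhat.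

Now I walk the path myself. What follows is electronic energy at B3LYP-D3(BJ)/def2-SVP in the gas phase wherever nothing else is named, with each barrier counted from the minimum at the reactant end of the path. The bond orders are of Wiberg's kind, in the IAO basis.

I need two distances to follow, N2-C6 and O7-C4, and I read them at a point on the climb. At 3% of the stretch of the path in which the bonds change the electronic energy at B3LYP-D3(BJ)/def2-SVP in the gas phase is 19.6 kcal/mol above the minimum at the reactant end of the path, with N2-C6 at 2.57 Å (bond order 0.04), O7-C4 at 1.56 Å (0.81).

Where does the transition state lie? The transition state lies at 44% of the stretch of the path in which the bonds change. What do the two bonds look like there? At 44% of the stretch of the path in which the bonds change the electronic energy at B3LYP-D3(BJ)/def2-SVP in the gas phase is 35.9 kcal/mol above the minimum at the reactant end of the path, with N2-C6 at 2.21 Å (bond order 0.31), O7-C4 at 2.06 Å (0.33).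

How high is that saddle? The climb comes out as a barrier of 35.9 kcal/mol in electronic energy above the minimum at the reactant end of the path at B3LYP-D3(BJ)/def2-SVP in the gas phase. Right beside it stands a barrier of 41.4 kcal/mol in electronic energy above the minimum at the reactant end of the path at ωB97M-V/def2-TZVP//B3LYP-D3(BJ)/def2-SVP in the gas phase.

The blind forecast of 26.0 kcal/mol for the barrier in electronic energy above the minimum at the reactant end of the path at B3LYP-D3(BJ)/def2-SVP in the gas phase came out 9.9 kcal/mol too low.

As for the place of the saddle on the path, the blind forecast that the transition state would be early does not hold: judged by how far the bond changes have come, the transition state is central.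

Do N2-C6 and O7-C4 change together or one after the other? The forecast that O7-C4 would change before N2-C6 along the path holds: along the path O7-C4 changes before N2-C6. I pin that down with the midpoint of each bond: O7-C4 is half changed at 34% of the stretch of the path in which the bonds change, and N2-C6 is half changed at 58% of that stretch.

The count of stages comes next: the blind forecast that the path would run in one stage holds: the path runs in one stage.

I go on to the far side of the saddle and read the same two bonds again. At 75% of the stretch of the path in which the bonds change the electronic energy at B3LYP-D3(BJ)/def2-SVP in the gas phase is 24.0 kcal/mol above the minimum at the reactant end of the path, with N2-C6 at 1.81 Å (bond order 0.73), O7-C4 at 2.34 Å (0.08).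

At 75% of that stretch the path is not yet at its end: the energy there lies 39.0 kcal/mol above the minimum at the product end of the path. The whole step carries a reaction energy of -15.0 kcal/mol in electronic energy between the minima at the two ends of the path at B3LYP-D3(BJ)/def2-SVP in the gas phase.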